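The question is this: in the step `[H]/[N:7]=[C:3](/C)C=C.C[CH2:5][CH3:1]>>C[CH:5]=[CH2:1].C=C[CH:3](C)[NH2:7]`, how do the bonds change along the path, where does the transition state lie and how high does it stand?

The answer starts from the groups on the reacting atoms. In the imine `[H]/[N:7]=[C:3](/C)C=C`, C3 carries a methyl group and a vinyl group and is doubly bonded to N7, and N7 bears one hydrogen. In propane, `C[CH2:5][CH3:1]`, C5 is the middle carbon: besides C1 it holds H5, a methyl group and one further hydrogen. C1 is an end carbon, and H1 is one of its three hydrogens. The two hydrogens that move sit on adjacent carbons, and C3 and N7 are the two ends of one double bond. Two bonds form, H5-C3 and H1-N7, and two break, C5-H5 and C1-H1. C5-C1 rises to a double bond and C3-N7 drops to a single bond. Propane ends as `[CH2:1]=[CH:5]C` and the imine as `C=C[CH:3](C)[NH2:7]`. The nitrogen ends with two hydrogens, and C3 ends with the former H5 beside its methyl and vinyl groups. At the transition state the reacting atoms form a ring of six atoms.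

From these structures the forecaster reasoned that six atoms moving in a ring would pass through a single transition state with no intermediate. That would make the path a single stage. The forecaster argued that C1-H1 would have to stretch considerably before H1-N7 could gain much strength, so C1-H1 should change first. The forecaster reasoned that breaking two strong alkane carbon-hydrogen bonds would be very costly and only partly repaid by the new bonds. The step should end uphill for that reason, and this should push the transition state toward the product side. A late transition state should be the result. The forecaster expected the imine acceptor to lower the barrier somewhat but not dramatically, and it concluded with a figure for that barrier.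

Now the calculation takes over. What follows is electronic energy at B3LYP-D3(BJ)/def2-SVP in the gas phase wherever nothing else is named, with each barrier counted from the complex of the two partners. The bond orders are of Wiberg's kind, in the IAO basis.

Look at the two moving hydrogens, each between its carbon and its new partner: at 1% of the stretch of the path in which the bonds change the electronic energy at B3LYP-D3(BJ)/def2-SVP in the gas phase is 15.8 kcal/mol above the complex of the two partners, with H5-C3 at 1.94 Å (bond order 0.03), H1-N7 at 1.82 Å (0.07), C5-H5 at 1.09 Å (0.92), C1-H1 at 1.09 Å (0.89).

Where does the transition state lie? The transition state comes at 48% of the stretch of the path in which the bonds change. The blind forecast that the transition state would be late does not hold: judged by how far the bond changes have come, the transition state is central.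

How high does it stand? The climb to it shows a barrier in electronic energy above the complex of the two partners at B3LYP-D3(BJ)/def2-SVP in the gas phase that comes to 47.5 kcal/mol, and beside it stands a barrier in electronic energy above the complex of the two partners at ωB97M-V/def2-TZVP//B3LYP-D3(BJ)/def2-SVP in the gas phase that comes to 56.4 kcal/mol. The blind forecast of 58.0 kcal/mol for the barrier in electronic energy above the complex of the two partners at B3LYP-D3(BJ)/def2-SVP in the gas phase came out 10.5 kcal/mol too high.

Do the bonds change together or one after the other? Take H1, between C1 and N7: C1-H1 reaches half of its change at 39% of the stretch of the path in which the bonds change, and H1-N7 reaches half of its change at 39% of that stretch. On the sequence of this pair, the blind forecast that C1-H1 would change before H1-N7 along the path stays open: the calculation does not settle it. Then take H5, between C5 and C3: C5-H5 reaches half of its change at 51% of the stretch of the path in which the bonds change, and H5-C3 reaches half of its change at 53% of that stretch. Seen at the transition state, C1-H1 is further along than C5-H5 at the transition state, and at the transition state, C5-H5 is less advanced than H1-N7.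

The next place to look at lies beyond the transition state, with the same two hydrogens between their partners: at 50% of the stretch of the path in which the bonds change the electronic energy at B3LYP-D3(BJ)/def2-SVP in the gas phase is 47.4 kcal/mol above the complex of the two partners, with H5-C3 at 1.45 Å (bond order 0.38), H1-N7 at 1.11 Å (0.70), C5-H5 at 1.30 Å (0.53), C1-H1 at 1.66 Å (0.22).

The point at 50% of that stretch is not the path's end: its energy stands 30.8 kcal/mol above the minimum at the product end of the path. The calculation gives a reaction energy in electronic energy between the minima at the two ends of the path at B3LYP-D3(BJ)/def2-SVP in the gas phase that comes to 16.6 kcal/mol. The blind forecast that the path would run in one stage holds: the path has a single stage.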